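In `C[N:2]1[C:1](=[O:9])[C:4](=O)[C:3](Cl)=[C:5]1c1cccc(C(F)(F)F)c1>>C/[N:2]=[C:5](\c1cccc(C(F)(F)F)c1)[C:3](Cl)=[C:4]=O.[C-:1]#[O+:9]` the bonds to be made and broken start at one carbon: N2-C1 and C1-C4 break, and no bond forms between atoms that were apart. The starting material is a five-membered ring of one nitrogen and four carbons, with two carbonyl groups on neighbouring ring carbons. In the labels, N2 bears a methyl group and is bonded to C1 and C5. C1 is the carbonyl carbon next to the nitrogen, with O9 as its oxygen, and C4 is the other carbonyl carbon. C3 carries a chlorine and is joined by a double bond to C5. C5 carries a phenyl ring with a trifluoromethyl group at its meta position. With both of its ring bonds gone, C1 leaves with O9 as a molecule of carbon monoxide, and C1-O9 rises to a triple bond. The ring is now open, and the other product is a chain. N2-C5 rises to a double bond, which is the new imine. C3-C5 drops to a single bond. C4-C3 rises to a double bond, and C4 with its oxygen now forms a ketene, with C3 bearing the chlorine.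

37 reactions that we have computed ourselves make up a card (the numbers of one class's reactions, counted together) of this reaction's class: each is, as drawn, a loss of carbon monoxide from a pyrrole-2,3-dione to an imidoylketene; they all start from a 1-methylpyrrole-2,3-dione with an aryl or hetaryl group at position 5 and hydrogen, a methyl group or chlorine at position 4. Measured from the minimum at the reactant end of the path, every barrier here is an electronic energy at ωB97M-V/def2-TZVP//B3LYP-D3(BJ)/def2-SVP in the gas phase. The card's median barrier is 47.3 kcal/mol, and eight of ten of its barriers lie between 43.7 kcal/mol and 47.9 kcal/mol. Tried on its own members, each left out in turn, the median of the others misses the calculated barrier by 0.9 kcal/mol on the mean; 86% of these estimates lie within two kcal/mol. Without this reaction in the count the card's median, its estimate, is 47.3 kcal/mol. For this reaction the calculation gives a barrier of 47.1 kcal/mol. Among the card's barriers this one lies inside the span that holds eight of ten. Estimate and calculation lie 0.2 kcal/mol apart, the estimate too high; on the mean the card errs by 0.9 kcal/mol, so this miss is the smaller. At the saddle point, N2-C1 measures 2.08 Å to 2.16 Å in eight of ten of the card's reactions, 2.11 Å by the card's estimate and 2.16 Å in the calculation; C1-C4 measures 2.27 Å to 2.31 Å in eight of ten of the card's reactions, 2.29 Å by the card's estimate and 2.30 Å in the calculation.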